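Three bonds have to form and two have to break in `C[C:5](CO)=[CH2:4].Fc1cc(F)cc([C:6](=[O:7])[O:2][OH:10])c1>>C[C@:5]1(CO)[CH2:4][O:10]1.Fc1cc(F)cc([C:6]([OH:7])=[O:2])c1`: C4-O10, C5-O10 and H10-O7 are the new ones, while O10-H10 and O10-O2 are lost. The step drawn here, read from left to right, is an epoxidation of an alkene by a peracid (the Prilezhaev reaction). Oxygen O10 parts from O2 and ends up bonded to both C4 and C5, so a three-membered ring closes on the two alkene carbons. Hydrogen H10 passes from O10 to O7. In the drawn structures, C4-C5 drops to a single bond, C6-O7 drops to a single bond, and O2-C6 rises to a double bond. C5 bears a methyl group and a hydroxymethyl group, and C4 is a methylene end.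

The saddle point and the minima on both sides were optimised at B3LYP-D3(BJ)/def2-SVP. Every other level in this discussion is a single point on those geometries. How high is the barrier at the level of the optimisation? What do the other levels give for the same structures? How far does each of those numbers lie from the first? These questions concern this saddle point alone.

Unless something else is named, barriers are counted from the separated molecules and given in electronic energy, in the gas phase, at B3LYP-D3(BJ)/def2-SVP. Counted in this way, the calculation finds a 5.0 kcal/mol barrier in electronic energy above the separated molecules at B3LYP-D3(BJ)/def2-SVP in the gas phase. The first variation keeps the basis set and takes away the dispersion term. The calculation then arrives at a 9.8 kcal/mol barrier in electronic energy above the separated molecules at B3LYP/def2-SVP//B3LYP-D3(BJ)/def2-SVP in the gas phase. A second variation restores the dispersion term and exchanges the basis set. Here the saddle point carries a 3.7 kcal/mol barrier in electronic energy above the separated molecules at B3LYP-D3(BJ)/6-31G(d)//B3LYP-D3(BJ)/def2-SVP in the gas phase. Two further functionals complete the series, each applied to the same structures. The first of them, paired with that same basis set, yields an 18.0 kcal/mol barrier in electronic energy above the separated molecules at M06-2X/6-31G(d)//B3LYP-D3(BJ)/def2-SVP in the gas phase. The second, paired with the basis set of the optimisation, yields a 15.1 kcal/mol barrier in electronic energy above the separated molecules at ωB97X-D/def2-SVP//B3LYP-D3(BJ)/def2-SVP in the gas phase.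

The two ends of the step pass through the same series of levels. For the whole step, the series opens with a -53.5 kcal/mol reaction energy in electronic energy between the separate, relaxed molecules of the two sides at B3LYP-D3(BJ)/def2-SVP in the gas phase. Next stands a -53.4 kcal/mol reaction energy in electronic energy between the separate, relaxed molecules of the two sides at B3LYP/def2-SVP//B3LYP-D3(BJ)/def2-SVP in the gas phase. Then comes a -51.7 kcal/mol reaction energy in electronic energy between the separate, relaxed molecules of the two sides at B3LYP-D3(BJ)/6-31G(d)//B3LYP-D3(BJ)/def2-SVP in the gas phase. The series continues with a -59.6 kcal/mol reaction energy in electronic energy between the separate, relaxed molecules of the two sides at M06-2X/6-31G(d)//B3LYP-D3(BJ)/def2-SVP in the gas phase. Its final entry is a -59.1 kcal/mol reaction energy in electronic energy between the separate, relaxed molecules of the two sides at ωB97X-D/def2-SVP//B3LYP-D3(BJ)/def2-SVP in the gas phase.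

What remains is the distance of each barrier from the one at the level of the optimisation, in the same order. At B3LYP-D3(BJ)/def2-SVP, in electronic energy, the D3(BJ) dispersion term lowers the barrier, counted from the separated molecules, by 4.8 kcal/mol. For the exchange of basis set, from B3LYP-D3(BJ)/def2-SVP to B3LYP-D3(BJ)/6-31G(d)//B3LYP-D3(BJ)/def2-SVP the barrier, counted from the separated molecules, falls by 1.3 kcal/mol; both barriers are in electronic energy in the gas phase. For the first of the two further functionals, from B3LYP-D3(BJ)/def2-SVP to M06-2X/6-31G(d)//B3LYP-D3(BJ)/def2-SVP the barrier, counted from the separated molecules, rises by 13.0 kcal/mol; both barriers are in electronic energy in the gas phase. For the second, from B3LYP-D3(BJ)/def2-SVP to ωB97X-D/def2-SVP//B3LYP-D3(BJ)/def2-SVP the barrier, counted from the separated molecules, rises by 10.1 kcal/mol; both barriers are in electronic energy in the gas phase.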